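`COc1cccc(CC[S@@H+:9][SiH2-:5])c1>>COc1cccc(CC[S:9][SiH3:5])c1`

`CC(C)(C)CC[S@H+:9][SiH2-:5]>>CC(C)(C)CC[S:9][SiH3:5]`

As drawn, from left to right, either reaction is a shift of a hydrogen from sulfur to silicon in the Lewis adduct of a silylene with a single thiol molecule, the second half of the insertion into the S-H bond, computed in the gas phase.

Same in both: a chain of two methylene groups ends at S9, which carries H9 and is bonded to Si5, and Si5 carries two hydrogens of its own. As drawn, S9 bears a formal plus charge and Si5 a formal minus charge. In the 3-methoxyphenyl member and the tert-butyl member alike, the Si5-H9 bond forms and the S9-H9 bond breaks. S9 and Si5 are joined by a single bond on both sides of the drawing. The one changed group hangs on the chain carbon two bonds away from S9. In the 3-methoxyphenyl member, that group is a benzene ring with a methoxy group meta to the chain; in the tert-butyl member, it is a quaternary carbon with three methyl groups. That places it further off, with both methylene carbons between it and S9, on no reacting atom and next to none. Each product is a neutral molecule with no formal charges: S9 has two bonds, one to the chain and one to Si5, and Si5 carries three hydrogens, the former H9 among them.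

Every barrier below is an electronic energy in the gas phase; a barrier means, for both members, the height above the reactant at its lowest located minimum; no lower barrier is named where the two lie within 1.0 kcal/mol; the geometries come from B3LYP-D3(BJ)/def2-SVP for both levels.

The 3-methoxyphenyl member's barrier stands at 19.5 kcal/mol and the tert-butyl member's at 18.2 kcal/mol at M06-2X/def2-TZVP; the tert-butyl member's is the lower by 1.3 kcal/mol.

For the 3-methoxyphenyl member the barrier at ωB97M-V/def2-TZVP is 20.7 kcal/mol, for the tert-butyl member it is 19.4 kcal/mol, a gap of 1.3 kcal/mol with the tert-butyl member as the lower.

The barriers move by +1.2 kcal/mol for the 3-methoxyphenyl member and by +1.2 kcal/mol for the tert-butyl member between M06-2X/def2-TZVP and ωB97M-V/def2-TZVP: taken as the tert-butyl member's barrier less the 3-methoxyphenyl member's, the gap is -1.3 kcal/mol before the change and after, the same to the tenth.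

Over 123 counted pairs, made of 117 reactions of this class, 1.1 kcal/mol is the median size of a barrier's move and 0.1 kcal/mol that of a gap's; eight of ten gaps move by 0.3 kcal/mol or less; taken over the 61 pairs whose gap is called at M06-2X/def2-TZVP: the same order at ωB97M-V/def2-TZVP in 57, the other order in none, too close to call in 4; the class's count takes in this pair too.

Where a further pair of the class comes in, take the gap at M06-2X/def2-TZVP as the estimate of the gap at ωB97M-V/def2-TZVP, usually to within 0.3 kcal/mol; the barriers themselves move at least twice as far: 1.1 kcal/mol in the median against 0.1 kcal/mol; these numbers leave aside how near either level comes to the truth.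

With 0.0 kcal/mol, the move of this pair's gap lies within the allowance of 0.3 kcal/mol; and the order stands: the lower barrier is the tert-butyl member's at M06-2X/def2-TZVP and at ωB97M-V/def2-TZVP.

How often such an estimate holds was counted on some computed cases of the class; for further cases it may hold less often.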